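`C/[CH:4]=[CH:9]/[CH:2]=[CH2:8].COC[C:1](C)=[S:5]`

The ring of atoms in which the bonds change has six members, C1, C4, C9, C2, C8 and S5, and they come from the two molecules of the reaction as drawn: `C/[CH:4]=[CH:9]/[CH:2]=[CH2:8].COC[C:1](C)=[S:5]>>COC[C@@:1]1(C)[C@@H:4](C)[CH:9]=[CH:2][CH2:8][S:5]1`. The step drawn here, read from left to right, is a hetero-Diels-Alder reaction of a diene with a thiocarbonyl compound.

The left side holds two molecules. The diene `[CH2:8]=[CH:2]/[CH:9]=[CH:4]/C` is a pentadiene, an open chain with its two double bonds, C4-C9 and C2-C8, joined through the single bond C9-C2, and with trans geometry drawn at C4-C9. Its partner `COC[C:1](C)=[S:5]` is a thioketone, whose reacting unit is the C1-S5 double bond. The right side holds one molecule, `COC[C@]1(C)SCC=C[C@@H]1C`, a dihydrothiopyran: a six-membered ring with sulfur as its one heteroatom and one carbon-carbon double bond.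

Two bonds form. C4-C1 is a new bond between one end of the diene and the thiocarbonyl carbon, and C8-S5 is a new bond between the other end and sulfur. C4-C9 drops to a single bond, and so does C2-C8. C1-S5 drops to a single bond as well. C9-C2 rises to a double bond.

A methyl group sits on C4, whereas C8 is an unsubstituted methylene end. C1 bears a methyl group and a methoxymethyl group. C1 and C4 are stereocentres in the product, each drawn with a defined configuration.

Geometries, harmonic frequencies and energies are all computed at B3LYP-D3(BJ)/def2-SVP in the gas phase; both reaction energies are differences between the separate, relaxed molecules of the two sides, product side less reactant side; throughout this class two molecules become one. A correction of +5.1 kcal/mol leads from this step's reaction energy of -36.7 kcal/mol in electronic energy to -31.6 kcal/mol with zero-point energy. The correction is a change in zero-point energy, the energy that every vibration keeps even at absolute zero: where two molecules join, part of their translation and rotation turns into new vibrations, which add to the product side's zero-point energy. For the 30,156 computed steps of whatever class in which two molecules become one, the largest with 28 non-hydrogen atoms, the middle one of the corrections is +4.5 kcal/mol; four in five stay between +3.4 kcal/mol and +5.6 kcal/mol; for a step whose class is not counted, that gives the rule by the count of molecules: electronic reaction energy plus 4.5 kcal/mol, margin 1.1 kcal/mol. That margin comes from the classes counted, most of them cycloadditions, and holds less often outside them. Counting this class alone, 160 steps give a median correction of +3.9 kcal/mol, four in five between +3.1 kcal/mol and +4.7 kcal/mol; this step's own correction lies over that range. With the class known, add 3.9 kcal/mol to a further step's electronic reaction energy to get the one with zero-point energy, with a margin of 0.8 kcal/mol (how far that range reaches from its median: at least four in five of the counted steps stay within that margin); it is the correction's spread that the margin measures: how accurate the reaction energy is at this level is another matter. Here the rule by the count of molecules yields -32.2 kcal/mol and the calculation -31.6 kcal/mol: a gap of 0.6 kcal/mol, inside that rule's margin of 1.1 kcal/mol. By the class's median, -36.7 kcal/mol plus 3.9 kcal/mol, the estimate for this step is -32.8 kcal/mol: a gap of 1.2 kcal/mol to the computed -31.6 kcal/mol, outside the class's margin of 0.8 kcal/mol; the nearer estimate is the one by the count of molecules.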